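`C[CH:6]=[O:7].C/[CH:5]=[O+:2]\[O-:3]`

Two bonds have to be made in this step, C5-O7 and O3-C6, and none is broken outright. The partners are acetaldehyde, `C[CH:6]=[O:7]`, and the carbonyl oxide `C/[CH:5]=[O+:2]\[O-:3]`. In the aldehyde, C6 is doubly bonded to O7 and carries a methyl group and a hydrogen. In the carbonyl oxide, C5 is doubly bonded to the formally positive O2, which in turn holds the formally negative terminal O3; C5 too carries a methyl group and a hydrogen. The product is `C[C@H:6]1[O:7][C@@H:5](C)[O:2][O:3]1`, a ring of five atoms as drawn, in which every ring bond is single. Reading round it, C6 is joined to O7, O7 to C5, C5 to O2, O2 to O3, and O3 back to C6. O7-C6 drops to a single bond. C5-O2 drops to a single bond as well. The link between O2 and O3 is drawn single on both sides of the arrow and is left aside here. At the transition state the reacting atoms form a ring of five atoms.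

The structures leave several matters open. How long are the two new contacts at given positions along the path, and what bond order does each carry there? Where on the path does the transition state lie? How high is the barrier? Does the path show any intermediate stage between the complex and the ring?

Conventions come before any number. Throughout this discussion, the level is B3LYP-D3(BJ)/def2-SVP in the gas phase and the energies are given in electronic energy, unless something else is named; a barrier is counted from the complex of the two partners. In addition, bond orders are Wiberg bond orders in the IAO basis.

On the last question, the calculation finds that the path has a single stage. What remains is to follow the two contacts between the partners, the one from the carbon of the carbonyl oxide to the aldehyde oxygen and the one from the terminal oxygen to the aldehyde carbon, from the reactant end onward. The quantities to look at are the two separations, their bond orders and the energy at the same position. 25% into the stretch of the path in which the bonds change, the electronic energy at B3LYP-D3(BJ)/def2-SVP in the gas phase stands at 2.5 kcal/mol above the complex of the two partners; C5-O7 is 2.30 Å long (bond order 0.13), O3-C6 is 2.18 Å long (0.23).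

The location of the saddle point is the next item, and here the transition state lies at 35% of the stretch of the path in which the bonds change. As a verdict on its character, judged by how far the bond changes have come, the transition state is early. The climb itself is a barrier in electronic energy above the complex of the two partners at B3LYP-D3(BJ)/def2-SVP in the gas phase that comes to 2.8 kcal/mol. A single-point refinement on the same geometries yields a barrier in electronic energy above the complex of the two partners at ωB97M-V/def2-TZVP//B3LYP-D3(BJ)/def2-SVP in the gas phase that comes to 3.2 kcal/mol.

Beyond the saddle point the same two contacts and the energy are the things to inspect again, now on the product side of the summit. 50% into the stretch of the path in which the bonds change, the electronic energy at B3LYP-D3(BJ)/def2-SVP in the gas phase stands at 1.1 kcal/mol above the complex of the two partners; C5-O7 is 2.03 Å long (bond order 0.34), O3-C6 is 1.95 Å long (0.45).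

A further measure of each new bond is the position at which its change reaches the midpoint. For the carbon end of the carbonyl oxide, C5-O7 is half changed at 61% of the stretch of the path in which the bonds change. For its terminal oxygen, O3-C6 is half changed at 55% of that stretch.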